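`O[CH:5]=[O:9].C=[CH:7][NH:6]C`

The ring in which the bonds change holds four atoms at the saddle point, N6, C5, O9 and C7, and they come from this reaction: `O[CH:5]=[O:9].C=[CH:7][NH:6]C>>C=[CH:7][O:9][CH:5](O)[NH:6]C`. A class here gathers steps in which the same bonds change; in this step a carbon-nitrogen bond forms, a carbon-oxygen bond forms, a carbon-nitrogen bond breaks and a carbon-oxygen double bond becomes a single bond; its fellow members are steps that start from two molecules, from a public data set, recomputed here. The class takes in which changing bonds share an atom and leaves out all else in a structure; in size the members go up to 10 non-hydrogen atoms.

One molecule, `[O:9]=[CH:5]O`, is formic acid. Its carbon C5 carries a hydrogen, a hydroxyl group and the carbonyl oxygen O9, joined to it by a double bond. The other, `C=[CH:7][NH:6]C`, is an enamine. Its nitrogen N6 carries a hydrogen and a methyl group and is joined to C7, a vinyl carbon that carries a hydrogen and a double bond to a terminal methylene carbon. Both molecules are neutral as drawn. N6-C7 breaks, and the nitrogen is lost from the vinyl carbon. N6-C5 forms, which joins that nitrogen to the carbon of the acid. C7-O9 forms, which joins the vinyl carbon to the carbonyl oxygen of the acid. C5-O9 drops to a single bond. In the product, `C=[CH:7][O:9][CH:5](O)[NH:6]C`, C5 bears four different groups: its hydrogen, its hydroxyl group, O9 and N6. O9 is now an ether oxygen between C5 and C7, and N6 bears C5, its methyl group and its hydrogen.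

The two barriers are taken from the separated molecules; one level serves throughout, B3LYP-D3(BJ)/def2-SVP, for geometries and harmonic frequencies too; free energies are for ideal gases at 1 atm each, 298.15 K; in this class two molecules meet at the saddle point. Zero-point energy, thermal enthalpy and entropy all change on the way up; the first two changes, and minus the temperature times the third, make the electronic barrier a free energy of activation. The electronic barrier of this step, 58.6 kcal/mol, becomes 71.8 kcal/mol in free energy: the correction amounts to +13.2 kcal/mol. The entropy term alone comes to +13.1 kcal/mol: at the saddle point two molecules move as one unit, and free motion has turned into vibration. Over 120 counted steps of the class: a median correction of +14.0 kcal/mol, +11.8 kcal/mol to +15.4 kcal/mol for four in five; this step's correction lies inside that range. With 14.0 kcal/mol added, the electronic barrier met the barrier in free energy within 2.2 kcal/mol in at least four of five counted steps; the same serves for a further step of the class. Applied here the rule yields 72.6 kcal/mol, the calculation 71.8 kcal/mol; that leaves 0.8 kcal/mol, which is inside the margin.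

How often such an estimate holds was counted on some computed cases of the class; for further cases it may hold less often.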